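Groups on the reacting atoms, straight off the drawing. In the diazo compound `C[CH:1]=[N+:4]=[N-:6]`, C1 bears a methyl group and one hydrogen and is double-bonded to N4, which carries the formal plus charge, with the formal minus charge on the terminal N6. In the imine `C/[N:7]=[CH:3]/CCC#N`, C3 bears one hydrogen and a two-carbon chain ending in the cyano group, and N7 bears a methyl group. The product is `C[C@@H:1]1[N:4]=[N:6][N:7](C)[C@H:3]1CCC#N`. The step drawn here, read from left to right, is a 1,3-dipolar cycloaddition of a diazo compound to an imine.

The new bonds are C1-C3 and N6-N7, so two bonds form, both between the two molecules: carbon to carbon on one side, nitrogen to nitrogen on the other. C1-N4 drops to a single bond. C3-N7 drops to a single bond. The product as drawn is a five-membered ring of C1, N4, N6, N7 and C3, with no formal charge on any atom. C1 and C3 are neighbouring stereocentres in it, each with four single bonds, and N7 has three single bonds, to N6, C3 and its methyl group.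

Nothing was optimised in a solvent model: the gas-phase geometries are kept, and the energy in such a model is computed on them as they are; the zero of every barrier is the separated molecules; one level serves throughout, B3LYP-D3(BJ)/def2-SVP, and the energies are electronic. This step has a barrier of 14.4 kcal/mol in a conductor-like polarizable continuum model of acetonitrile and one of 14.1 kcal/mol in the SMD (solvation model based on density) continuum model of acetonitrile; that makes a shift of -0.3 kcal/mol. Across the 65 steps counted in this class, the barrier shifts by a median of -0.9 kcal/mol, in eight of ten steps by -1.5 kcal/mol to -0.4 kcal/mol; this step is one of the counted; it lies above that span. Should a further step of the class come up, its barrier in the conductor-like model of acetonitrile less 0.9 kcal/mol stands for the one in the SMD model of acetonitrile, in most cases within 0.6 kcal/mol, the farthest that the span runs from its median; the margin is on the shift alone, not on how true either model is; the margin of this class is larger than half of its median shift (0.6 kcal/mol against 0.9 kcal/mol): in eight of ten counted steps the barrier shifts the same way, by -1.5 kcal/mol at one end and -0.4 kcal/mol at the other. This step's barrier by the rule is 14.4 kcal/mol less 0.9 kcal/mol, which is 13.5 kcal/mol, and the calculation in the SMD model of acetonitrile has 14.1 kcal/mol, a distance of 0.6 kcal/mol, inside the margin; the barrier in the conductor-like model of acetonitrile, left as it is, lies 0.3 kcal/mol from the value computed in the SMD model of acetonitrile: nearer than the rule's estimate; a step past the span's end nearer the median may still be inside the margin, which goes by the longer side.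

How often such an estimate holds was counted on some computed cases of the class; for further cases it may hold less often.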